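Drawn side by side: the chloro member `CCC(=O)c1cccc([C:5]#[N+:1][S-:2])c1.Cl[C:6]#[CH:4]>>CCC(=O)c1cccc(-[c:5]2[n:1][s:2][cH:4][c:6]2Cl)c1`, then the bromo member `CCC(=O)c1cccc([C:5]#[N+:1][S-:2])c1.Br[C:6]#[CH:4]>>CCC(=O)c1cccc(-[c:5]2[n:1][s:2][cH:4][c:6]2Br)c1`. Each of the two reactions drawn here, read from left to right, is a 1,3-dipolar cycloaddition of a nitrile sulfide to an alkyne.

One swap separates the two drawings: the chloro member has a chlorine on C6 of the alkyne, and the bromo member has a bromine on that same atom. The rest is shared. The nitrile sulfide is the same molecule in both: C5 is triply bonded to N1, N1 carries the formal plus charge, and S2 on N1 carries the formal minus charge. C5 is attached to a benzene ring, and a propanoyl group, an ethyl ketone, stands meta to it on that ring. The ketone is untouched in the drawing. The alkyne partner is small: C6 and C4 are triply bonded, and C4 carries a hydrogen.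

Two bonds form, identically in both members: C5-C6 and S2-C4. No bond breaks as drawn. C5-N1 and C6-C4, each triple on the left, lose that triple character and stay in place as ring bonds. The varied halogen sits directly on a reacting atom: C6 is one end of the new C5-C6 bond, and the halogen stays attached to C6 throughout.

Each product is an isothiazole, a five-membered ring with sulfur bonded to nitrogen. Walking round it: N1, S2, C4 with its hydrogen, C6 with the halogen, C5 with the ketone-bearing benzene ring, then back to N1.

Two barriers that lie 1.0 kcal/mol or less apart count as too close to call; the kind of energy and the level stay the same throughout: electronic energy, at B3LYP-D3(BJ)/def2-SVP; the zero of both barriers is the separated molecules; no structure is optimised anew in the solvent model: the geometries are the gas-phase ones. In the gas phase the calculation gives 7.6 kcal/mol for the chloro member and 9.1 kcal/mol for the bromo member: the chloro member has the lower barrier, by 1.5 kcal/mol. The chloro member's barrier stands at 8.9 kcal/mol and the bromo member's at 10.1 kcal/mol in a conductor-like polarizable continuum model of toluene: the chloro member has the lower barrier, by 1.2 kcal/mol. Between the gas phase and the conductor-like model of toluene the two barriers move by +1.3 kcal/mol (the chloro member) and +1.0 kcal/mol (the bromo member): the gap (the bromo member's barrier less the chloro member's) goes from +1.5 kcal/mol to +1.2 kcal/mol and so moves by 0.3 kcal/mol. With 312 pairs of 247 reactions of this class counted, barriers move by 1.2 kcal/mol in the median, gaps by 0.1 kcal/mol, each taken without its sign; in eight of ten pairs the gap moves by 0.3 kcal/mol at most; of the 99 pairs whose gap is called in the gas phase, the order in the conductor-like model of toluene is the same in 91, the reverse in none and too close to call in 8; this pair is among those counted. Where a further pair of the class comes in, the gap in the conductor-like model of toluene is estimated as the gap in the gas phase, plus or minus 0.3 kcal/mol in eight cases of ten; a barrier by itself moves by 1.2 kcal/mol in the median, at least twice as far as a gap (0.1 kcal/mol); these numbers are on the change of medium alone, not on how true the continuum model is. Worked on this pair: a move of 0.3 kcal/mol, within the allowance of 0.3 kcal/mol; and the order stands: the lower barrier is the chloro member's in the gas phase and in the conductor-like model of toluene.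

How often such an estimate holds was counted on some computed cases of the class; for further cases it may hold less often.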